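One bond has to be made and one broken in `COC(OC)/[CH:3]=[CH:7]/[CH2:1][N+:8](C)(C)[O-:6]>>COC(OC)[C@@H:3]([CH:7]=[CH2:1])[O:6][N:8](C)C`: C3-O6 forms and C1-N8 breaks. In the reactant O6 carries the formal negative charge and is bonded to N8, which carries the formal positive charge, two methyl groups and C1. C1 is joined to C7, C7 is joined to C3 by the double bond, and C3 bears the dimethoxymethyl group. The carbon chain has to change as well: C3-C7 drops to a single bond and C7-C1 rises to a double bond. In the product N8 is neutral and holds O6 and the two methyl groups, while C3 holds O6, the dimethoxymethyl group and C7, and C1 is a methylene end. The step drawn here, read from left to right, is a [2,3]-Meisenheimer rearrangement of an allylic amine oxide.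

The saddle point and the minima on both sides were optimised at B3LYP-D3(BJ)/def2-SVP in the gas phase, and every other level named below is a single point on those geometries. How high does the saddle point stand above the reactant, how far does that number differ from level to level, and where does the product stand? Here the level is B3LYP-D3(BJ)/def2-SVP in the gas phase, energies are told in electronic energy and a barrier is measured from the reactant at its lowest located minimum, save where something else is named. On the optimised structures the step has a 9.5 kcal/mol barrier above the reactant at its lowest located minimum, in electronic energy at B3LYP-D3(BJ)/def2-SVP in the gas phase.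

What do the single points give for this same saddle point? The first assigns the step an 11.1 kcal/mol barrier above the reactant at its lowest located minimum, in electronic energy at B3LYP-D3(BJ)/def2-TZVP//B3LYP-D3(BJ)/def2-SVP in the gas phase. Next comes a 14.1 kcal/mol barrier above the reactant at its lowest located minimum, in electronic energy at PBE0-D3(BJ)/def2-TZVP//B3LYP-D3(BJ)/def2-SVP in the gas phase. The calculation then arrives at a 20.5 kcal/mol barrier above the reactant at its lowest located minimum, in electronic energy at M06-2X/def2-TZVP//B3LYP-D3(BJ)/def2-SVP in the gas phase. Two single points remain, one functional with two basis sets. The first of them carries a 17.5 kcal/mol barrier above the reactant at its lowest located minimum, in electronic energy at ωB97X-D/6-311+G(d,p)//B3LYP-D3(BJ)/def2-SVP in the gas phase, and the second carries a 17.6 kcal/mol barrier above the reactant at its lowest located minimum, in electronic energy at ωB97X-D/def2-TZVP//B3LYP-D3(BJ)/def2-SVP in the gas phase.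

Where does the product stand against the reactant on the same structures? The optimisation's own level assigns a reaction energy of -16.9 kcal/mol between the reactant and the product, each at its lowest located minimum, in electronic energy at B3LYP-D3(BJ)/def2-SVP in the gas phase. The first single point brings a reaction energy of -13.0 kcal/mol between the reactant and the product, each at its lowest located minimum, in electronic energy at B3LYP-D3(BJ)/def2-TZVP//B3LYP-D3(BJ)/def2-SVP in the gas phase, and the next brings a reaction energy of -12.7 kcal/mol between the reactant and the product, each at its lowest located minimum, in electronic energy at PBE0-D3(BJ)/def2-TZVP//B3LYP-D3(BJ)/def2-SVP in the gas phase. Then comes a reaction energy of -13.7 kcal/mol between the reactant and the product, each at its lowest located minimum, in electronic energy at M06-2X/def2-TZVP//B3LYP-D3(BJ)/def2-SVP in the gas phase. The last two single points bring a reaction energy of -13.2 kcal/mol between the reactant and the product, each at its lowest located minimum, in electronic energy at ωB97X-D/6-311+G(d,p)//B3LYP-D3(BJ)/def2-SVP in the gas phase and a reaction energy of -14.0 kcal/mol between the reactant and the product, each at its lowest located minimum, in electronic energy at ωB97X-D/def2-TZVP//B3LYP-D3(BJ)/def2-SVP in the gas phase.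

How large is each shift of the barrier against the level of the geometry? In the same order as before, in electronic energy in the gas phase, the change from B3LYP-D3(BJ)/def2-SVP to B3LYP-D3(BJ)/def2-TZVP//B3LYP-D3(BJ)/def2-SVP raises the barrier, counted from the reactant at its lowest located minimum, by 1.6 kcal/mol. For the next single point, in electronic energy in the gas phase, the change from B3LYP-D3(BJ)/def2-SVP to PBE0-D3(BJ)/def2-TZVP//B3LYP-D3(BJ)/def2-SVP raises the barrier, counted from the reactant at its lowest located minimum, by 4.6 kcal/mol. Then, in electronic energy in the gas phase, the change from B3LYP-D3(BJ)/def2-SVP to M06-2X/def2-TZVP//B3LYP-D3(BJ)/def2-SVP raises the barrier, counted from the reactant at its lowest located minimum, by 11.0 kcal/mol. For the last two single points, in electronic energy in the gas phase, the change from B3LYP-D3(BJ)/def2-SVP to ωB97X-D/6-311+G(d,p)//B3LYP-D3(BJ)/def2-SVP raises the barrier, counted from the reactant at its lowest located minimum, by 8.0 kcal/mol, and in electronic energy in the gas phase, the change from B3LYP-D3(BJ)/def2-SVP to ωB97X-D/def2-TZVP//B3LYP-D3(BJ)/def2-SVP raises the barrier, counted from the reactant at its lowest located minimum, by 8.1 kcal/mol.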